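Notes on one step, for later. The drawing comes first: `Clc1ccc(/[CH:8]=[S+:2]/[O-:7])cc1.OC[C:4]#[CH:1]>>OC[C:4]1=[CH:1][C@H:8](c2ccc(Cl)cc2)[S:2][O:7]1`.

C8 carries one hydrogen and the chlorophenyl group, and it is double-bonded to S2. S2 bears a formal positive charge and O7, bonded to S2, a formal negative one, so the reacting part of this partner is the chain C8, S2, O7. The other partner is an alkyne with two different ends: C1 carries a hydrogen and C4 carries the hydroxymethyl group. In the product, C8 is bonded to C1 and O7 to C4, and the drawing has a ring of five atoms: C8, S2, O7, C4, C1. The formal charges are gone. C8-C1 and O7-C4 are the new bonds. C8-S2 drops to a single bond, and C1-C4 is drawn as a double bond where the alkyne has a triple one.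

As drawn, from left to right, this step is a 1,3-dipolar cycloaddition of a sulfine (a thiocarbonyl oxide) to an alkyne.

How high is the barrier of this step? And how far does that number differ from one level to the next?

The saddle point and the minima on both sides were optimised at B3LYP-D3(BJ)/def2-SVP, and every other level here is a single point on those geometries. To keep the numbers straight: unless something else is named, an energy here is an electronic energy at B3LYP-D3(BJ)/def2-SVP in the gas phase, and a barrier is counted from the separated molecules.

The geometry's own level gives a barrier of 2.4 kcal/mol in electronic energy above the separated molecules at B3LYP-D3(BJ)/def2-SVP in the gas phase. A neighbouring level on the same basis set gives a barrier of 9.7 kcal/mol in electronic energy above the separated molecules at B3LYP/def2-SVP//B3LYP-D3(BJ)/def2-SVP in the gas phase. A change of basis set gives a barrier of 2.3 kcal/mol in electronic energy above the separated molecules at B3LYP-D3(BJ)/6-31G(d)//B3LYP-D3(BJ)/def2-SVP in the gas phase.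

The second functional, on the basis set of the geometry's own level, comes with a barrier of 1.2 kcal/mol in electronic energy above the separated molecules at PBE0-D3(BJ)/def2-SVP//B3LYP-D3(BJ)/def2-SVP in the gas phase and a barrier of 13.6 kcal/mol in electronic energy above the complex of the two partners at PBE0-D3(BJ)/def2-SVP//B3LYP-D3(BJ)/def2-SVP in the gas phase. Keep basis-set superposition in mind: with a double-zeta basis, partners that sit close use each other's basis functions, so the complex and the saddle point both come out a few kcal/mol too low relative to the separated molecules.

One level remains, with that second functional on a different basis set. Here the step has a barrier of 9.6 kcal/mol in electronic energy above the separated molecules at PBE0-D3(BJ)/def2-TZVP//B3LYP-D3(BJ)/def2-SVP in the gas phase.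

Now the other end of the step, the product against the reactants. The geometry's own level gives a reaction energy of -64.8 kcal/mol in electronic energy between the separate, relaxed molecules of the two sides at B3LYP-D3(BJ)/def2-SVP in the gas phase. The neighbouring level has a reaction energy of -57.9 kcal/mol in electronic energy between the separate, relaxed molecules of the two sides at B3LYP/def2-SVP//B3LYP-D3(BJ)/def2-SVP in the gas phase. With the change of basis set comes a reaction energy of -63.3 kcal/mol in electronic energy between the separate, relaxed molecules of the two sides at B3LYP-D3(BJ)/6-31G(d)//B3LYP-D3(BJ)/def2-SVP in the gas phase. The second functional gives a reaction energy of -72.7 kcal/mol in electronic energy between the separate, relaxed molecules of the two sides at PBE0-D3(BJ)/def2-SVP//B3LYP-D3(BJ)/def2-SVP in the gas phase. The remaining level has a reaction energy of -55.3 kcal/mol in electronic energy between the separate, relaxed molecules of the two sides at PBE0-D3(BJ)/def2-TZVP//B3LYP-D3(BJ)/def2-SVP in the gas phase.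

What is each barrier's shift against the geometry's own level, in the same order? In electronic energy in the gas phase, the change from B3LYP-D3(BJ)/def2-SVP to B3LYP/def2-SVP//B3LYP-D3(BJ)/def2-SVP raises the barrier, counted from the separated molecules, by 7.3 kcal/mol. Next, in electronic energy in the gas phase, the change from B3LYP-D3(BJ)/def2-SVP to B3LYP-D3(BJ)/6-31G(d)//B3LYP-D3(BJ)/def2-SVP moves the barrier, counted from the separated molecules, by 0.1 kcal/mol, which counts as about the same. For the second functional, in electronic energy in the gas phase, the change from B3LYP-D3(BJ)/def2-SVP to PBE0-D3(BJ)/def2-SVP//B3LYP-D3(BJ)/def2-SVP lowers the barrier, counted from the separated molecules, by 1.2 kcal/mol. And for the remaining level, in electronic energy in the gas phase, the change from B3LYP-D3(BJ)/def2-SVP to PBE0-D3(BJ)/def2-TZVP//B3LYP-D3(BJ)/def2-SVP raises the barrier, counted from the separated molecules, by 7.2 kcal/mol.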